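How high is the barrier for losing acetic acid from this ester, and how much does that number differ from one set of surroundings to another?

Let us begin with the reactant as drawn, `CSC(=S)O[CH2:1][CH2:3][O:7][C:8](C)=[O:5]`. C1 is a methylene carbon, and it carries the oxygen of the xanthate group, the group that ends in a sulfur-bound methyl. Its neighbour C3 is another methylene carbon, and it carries O7, the single-bonded oxygen of the acetate group. C8 is the acetate's carbonyl carbon: it is bonded to O7, to the carbonyl oxygen O5 and to a methyl group. H1 is one of the two hydrogens on C1. So each carbon of the two-carbon bridge bears an oxygen, and the hydrogen that leaves sits on the carbon that does not bear the acetate.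

Now trace the chain atom by atom, from O5 through C8, O7, C3 and C1 to H1. The reaction as drawn is `CSC(=S)O[CH2:1][CH2:3][O:7][C:8](C)=[O:5]>>CSC(=S)O[CH:1]=[CH2:3].C[C:8](=[O:7])[OH:5]`. On the right stand the vinyl xanthate `[CH2:3]=[CH:1]OC(=S)SC` and acetic acid `C[C:8](=[O:7])[OH:5]`. Comparing the two sides gives the bond changes. The H1-O5 bond forms, while the H1-C1 bond and the C3-O7 bond break. C1-C3 rises to a double bond. O7-C8 also rises to a double bond, and C8-O5 drops to a single bond. The two acetate oxygens therefore trade roles: O7 becomes the carbonyl oxygen of acetic acid, and O5 becomes its hydroxyl oxygen. At the saddle point, the six reacting atoms O5, C8, O7, C3, C1 and H1 form a ring. None of the bonds inside the xanthate group changes, and its oxygen stays on C1, which is now a vinyl carbon. C3 keeps both of its hydrogens and becomes the methylene end of the vinyl group.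

Each number in a solvent rests on single points at the gas-phase geometries, in electronic energy at B3LYP-D3(BJ)/def2-SVP, and is set against the gas phase; the barrier is counted from the minimum at the reactant end of the path; up to 0.5 kcal/mol counts as about the same. The calculation gives this step a barrier of 49.9 kcal/mol in the gas phase. In acetonitrile the conductor-like model leaves the barrier unchanged to the tenth of a kcal/mol and SMD raises it by 0.2 kcal/mol: both count as about the same as in the gas phase. In toluene the conductor-like model raises the barrier by 0.1 kcal/mol and SMD raises it by 0.3 kcal/mol: both count as about the same as in the gas phase. Acetonitrile and toluene leave the barrier about where the other does, 0.1 kcal/mol apart, both in the conductor-like model. The charges are IAO charges. The named atoms are C1 and C3 of the bridge, H1 on C1, and O7, C8 and O5 of the acetate group; at them the H1-O5 bond forms, the H1-C1 and C3-O7 bonds break, C1-C3 and O7-C8 rise to double bonds, and C8-O5 drops to a single bond. Signs aside, the named atoms bear 0.36 e more charge at the transition state than at the reactant end of the path. In every 100 steps computed alike whose named atoms bear over 0.10 e more charge, signs aside, at the transition state, acetonitrile in the conductor-like model lowers the barrier in 64, raises it in 16 and leaves it about the same in 20: this step belongs to the 20 with about the same barrier; in SMD acetonitrile leaves this step's barrier about the same.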